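Take nothing on trust and start from the drawing: `C/[CH:7]=[CH:10]\c1cccc(C#N)c1.C[C:1](=[O:4])[O:5][OH:9]>>C[C@H:7]1[C@@H:10](c2cccc(C#N)c2)[O:9]1.C[C:1]([OH:4])=[O:5]`. In `C/[CH:7]=[CH:10]\c1cccc(C#N)c1`, C7 bears a methyl group and C10 bears a benzene ring, and that ring carries a cyano group meta to the point where C10 is attached. In `C[C:1](=[O:4])[O:5][OH:9]`, O9 bears H9 and is joined to O5, O5 is joined to C1, and C1 carries the doubly bound O4 and a methyl group. On the right stand `C[C@@H]1O[C@@H]1c1cccc(C#N)c1`, with its three-membered ring, and `CC(=O)O`.

As drawn, from left to right, this step is an epoxidation of an alkene by a peracid (the Prilezhaev reaction).

Which bonds must move? C7-O9, C10-O9 and H9-O4 form, while O9-H9 and O9-O5 break. As drawn, C7-C10 drops to a single bond, C1-O4 drops to a single bond, and O5-C1 rises to a double bond.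

What should one expect from these structures alone? The forecaster reasoned that the cyano group would make the double bond a poorer nucleophile, and that the methyl group on C7 would partly compensate. It expected the barrier above the complex to sit a little over that of the same alkene without the cyano group. The forecaster argued that the alkene electrons would push into the oxygen-oxygen antibonding orbital. O9-O5 should therefore stretch at the saddle and change before O9-H9. H9 was expected to stay on O9 and to hop to O4 only after O9-O5 had given way. That hop should form a distinct later phase, and the path should then run in two stages through one saddle. The forecaster judged that the stretch of O9-O5 would put the saddle at a central place overall.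

What do the atoms themselves say? Unless something else is named, barriers are counted from the complex of the two partners and given in electronic energy, in the gas phase, at B3LYP-D3(BJ)/def2-SVP. By bond order is meant the Wiberg bond order in the IAO basis, by charge the IAO charge.

How far does O9 stand from C7 and C10 in the calculation? 3% into the stretch of the path in which the bonds change, the electronic energy at B3LYP-D3(BJ)/def2-SVP in the gas phase stands at 11.3 kcal/mol above the complex of the two partners; C7-O9 is 2.35 Å long (bond order 0.06), C10-O9 is 2.50 Å long (0.05), H9-O4 is 1.71 Å long (0.11), O9-H9 is 0.99 Å long (0.74), O9-O5 is 1.48 Å long (0.90).

Where on the path is the transition state? The transition state is reached at 40% of the stretch of the path in which the bonds change. The blind forecast that the transition state would be central does not hold: the several forming and breaking bonds have made 28% of their change in bond order at the transition state, on average: by that measure (under 40% early, over 60% late) it is early; where it lies on the way, in per cent of the stretch, is another measure.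

How high is it? The calculation gives a barrier of 29.9 kcal/mol in electronic energy above the complex of the two partners at ωB97M-V/def2-TZVP//B3LYP-D3(BJ)/def2-SVP in the gas phase. Beside it stands a barrier of 21.0 kcal/mol in electronic energy above the complex of the two partners at B3LYP-D3(BJ)/def2-SVP in the gas phase. The blind forecast of 17.0 kcal/mol for the barrier in electronic energy above the complex of the two partners at B3LYP-D3(BJ)/def2-SVP in the gas phase came out 4.0 kcal/mol too low.

Do O9-O5 and O9-H9 change together or one after the other? The blind forecast that O9-O5 would change before O9-H9 along the path holds: along the path O9-H9 lags behind O9-O5. O9-O5 reaches half of its change at 41% of the stretch of the path in which the bonds change, and O9-H9 reaches half of its change at 79% of that stretch.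

What of the two bonds to H9? Along the path H9-O4 and O9-H9 change together.

How many stages does the path have? The blind forecast that the path would run in two stages does not hold: the path has a single stage.

Which atom holds H9 at the next point, O9 or O4? 99% into the stretch of the path in which the bonds change, the electronic energy at B3LYP-D3(BJ)/def2-SVP in the gas phase stands at 25.8 kcal/mol below the complex of the two partners; C7-O9 is 1.44 Å long (bond order 0.91), C10-O9 is 1.71 Å long (0.79), H9-O4 is 1.00 Å long (0.71), O9-H9 is 1.62 Å long (0.15), O9-O5 is 2.34 Å long (0.02).

From the point at 99% of that stretch the energy has 28.1 kcal/mol yet to fall to the minimum at the product end of the path. The step has a reaction energy that comes to -53.9 kcal/mol in electronic energy between the minima at the two ends of the path at B3LYP-D3(BJ)/def2-SVP in the gas phase.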